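A: What do the bonds do in this step as it runs from left to right?

B: Let us take it slowly and begin at the reactant end of the path, with the two molecules as drawn. Here is the reaction, with labels on the reacting atoms: `NC(=O)[CH:7]=[CH2:4].O=[N+]([O-])c1ccc([C:2](=[O:10])[O:9][OH:1])cc1>>NC(=O)[C@@H:7]1[CH2:4][O:1]1.O=[N+]([O-])c1ccc([C:2]([OH:10])=[O:9])cc1`. As drawn, from left to right, this step is an epoxidation of an alkene by a peracid (the Prilezhaev reaction).

Read the left side with me. In one molecule, C7 and C4 share a double bond, C4 is a terminal methylene carbon, and C7 carries an amide group. In the other molecule, a benzene ring bears a nitro group and C2. C2 has a double bond to O10 and a single bond to O9. O9 is bonded to O1, and O1 carries H1.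

Now read the right side. O1 is bonded to C4 and to C7, so a ring closes on those three atoms. The former H1 sits on O10, and C2 holds O9 by a double bond. The amide group, the benzene ring and the nitro group stand unchanged.

Count the changes with the labels in hand. Three bonds form: C4-O1, C7-O1 and H1-O10. Two bonds break: O1-H1 and O1-O9. C4-C7 drops to a single bond, C2-O10 drops to a single bond, and O9-C2 rises to a double bond. O1 trades its partners O9 and H1 for C4 and C7, and H1 moves over to O10.

We need two conventions to follow the path. Energies are given in electronic energy at B3LYP-D3(BJ)/def2-SVP in the gas phase and a barrier is counted from the complex of the two partners, unless something else is named. Bond orders are Wiberg bond orders in the IAO basis.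

Where does the transition state lie? The transition state is reached at 41% of the stretch of the path in which the bonds change. Keep your eye on O1 and its bonds to C4, C7 and O9, along with H1: at 41% of the stretch of the path in which the bonds change, the electronic energy at B3LYP-D3(BJ)/def2-SVP in the gas phase is 19.9 kcal/mol above the complex of the two partners, with C4-O1 at 1.98 Å (bond order 0.36), C7-O1 at 2.20 Å (0.26), H1-O10 at 1.60 Å (0.16), O1-H1 at 1.02 Å (0.69), O1-O9 at 1.83 Å (0.52).

The calculation gives a 19.9 kcal/mol barrier above the complex of the two partners, in electronic energy at B3LYP-D3(BJ)/def2-SVP in the gas phase. Beside it stands a 28.9 kcal/mol barrier above the complex of the two partners, in electronic energy at ωB97M-V/def2-TZVP//B3LYP-D3(BJ)/def2-SVP in the gas phase.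

Is this transition state early or late? Early or late is judged here by the bond orders: on average the several forming and breaking bonds have come 28% of their way at the transition state (early under 40%, late over 60%), which makes it early; the place on the way, in per cent of the stretch, is a second measure.

Do the bonds change together or one after the other? Along the path O1-H1 lags behind O1-O9, and along the path C4-O1 changes before H1-O10. For the two bonds of H1, along the path H1-O10 and O1-H1 change together. Along the path the bonds change in one stage.

Now look at H1 and its bonds to O1 and O10: at 74% of the stretch of the path in which the bonds change, the electronic energy at B3LYP-D3(BJ)/def2-SVP in the gas phase is 7.8 kcal/mol above the complex of the two partners, with C4-O1 at 1.65 Å (bond order 0.74), C7-O1 at 1.93 Å (0.55), H1-O10 at 1.46 Å (0.30), O1-H1 at 1.12 Å (0.56), O1-O9 at 2.11 Å (0.16). At 74% of that stretch the path is not yet at its end: the energy there lies 65.9 kcal/mol above the minimum at the product end of the path. For the whole step the calculation finds a reaction energy that comes to -58.1 kcal/mol between the minima at the two ends of the path, in electronic energy at B3LYP-D3(BJ)/def2-SVP in the gas phase.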